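`CC(C)/[CH:1]=[S+:5]/[O-:7].C1CC1[CH:6]=[CH2:8]>>CC(C)[C@@H:1]1[S:5][O:7][C@H:6](C2CC2)[CH2:8]1`

`CC(C)/[CH:1]=[S+:5]/[O-:7].c1csc([CH:6]=[CH2:8])c1>>CC(C)[C@H:1]1[S:5][O:7][C@@H:6](c2cccs2)[CH2:8]1`

The two reactions shown share their class: either one, taken from left to right as drawn, is a 1,3-dipolar cycloaddition of a sulfine (a thiocarbonyl oxide) to an alkene.

One group separates the two drawings: the alkene carbon C6 carries a cyclopropyl group in the cyclopropyl member and a 2-thienyl group in the 2-thienyl member. On the left-hand side of each reaction stand two molecules. One, shared by both members, is the sulfine, with an isopropyl group on C1, a double bond from C1 to S5, a positive charge on S5 and a negative charge on O7. The other is the alkene, with C6 double-bonded to the terminal methylene carbon C8. On the right-hand side stands one molecule, a five-membered ring running C1, S5, O7, C6, C8 and back to C1, with the formal charges gone. Two bonds are new: C1-C8 forms and O7-C6 forms. C1-S5 drops to a single bond, and C8-C6 drops to a single bond. The changed group sits directly on C6 on both sides, an atom whose bonds change. The cyclopropyl group joins C6 through a carbon of its three-membered ring; the 2-thienyl group joins C6 through the ring carbon next to its ring sulfur.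

Only the level changes; the reaction energies stay electronic and in the gas phase; at neither level is a structure relaxed again: reactants and products stand as optimised at B3LYP-D3(BJ)/def2-SVP; either member's reaction energy is a difference between the separate, relaxed molecules of the two sides: right-hand side less left-hand side; lower means further towards the negative; at 1.0 kcal/mol or less apart, two reaction energies are too close to call.

The cyclopropyl member's reaction energy at B3LYP-D3(BJ)/def2-SVP amounts to -45.9 kcal/mol, the 2-thienyl member's to -41.5 kcal/mol: the cyclopropyl member is lower in reaction energy by 4.4 kcal/mol.

At B3LYP-D3(BJ)/def2-TZVP the reaction energy of the cyclopropyl member is -27.4 kcal/mol and that of the 2-thienyl member -24.2 kcal/mol; the two differ by 3.2 kcal/mol, with the cyclopropyl member the lower.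

The difference, the 2-thienyl member's reaction energy less the cyclopropyl member's, is what a formal exchange would cost or give: the 2-thienyl member's reaction forwards together with the cyclopropyl member's backwards.

The shifts from B3LYP-D3(BJ)/def2-SVP to B3LYP-D3(BJ)/def2-TZVP are +18.5 kcal/mol (the cyclopropyl member) and +17.3 kcal/mol (the 2-thienyl member); that takes the difference from +4.4 kcal/mol to +3.2 kcal/mol: a change of 1.2 kcal/mol.

The count for this class covers 480 pairs built from 376 reactions: a pair's difference changes by a median of 0.6 kcal/mol, against 18.3 kcal/mol for a reaction energy alone, both as sizes; in eight pairs out of ten the change is 1.5 kcal/mol or less; of 374 pairs with a lower member at B3LYP-D3(BJ)/def2-SVP, that member is still the lower at B3LYP-D3(BJ)/def2-TZVP in 329, the other one in 2, and the call is too close in 43; this pair is part of that count.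

If the pair is a new one of this class, carry the difference at B3LYP-D3(BJ)/def2-SVP over unchanged; eight times out of ten the difference at B3LYP-D3(BJ)/def2-TZVP lies within 1.5 kcal/mol of that; the lower member stays the lower in 329 of 374 pairs that can be ranked; for a single reaction energy the median shift is 18.3 kcal/mol, two times the difference's 0.6 kcal/mol or more; the accuracy of either level is not what these counts test.

The rule, applied to this pair, misses by 1.2 kcal/mol, within the 1.5 kcal/mol allowed; the cyclopropyl member stays the lower member, at B3LYP-D3(BJ)/def2-SVP and at B3LYP-D3(BJ)/def2-TZVP.

How often such an estimate holds was counted on some computed cases of the class; for further cases it may hold less often.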